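`CC(C)([Si](C)(C)C)[CH:6]=[O+:9][BH3-:3]`

As drawn, C6 carries one hydrogen and a quaternary carbon with two methyl groups and a trimethylsilyl group. C6 is double-bonded to O9, which bears a formal positive charge and is bonded to B3. B3 bears a formal negative charge and three hydrogens, H3 among them. The reaction is `CC(C)([Si](C)(C)C)[CH:6]=[O+:9][BH3-:3]>>CC(C)([Si](C)(C)C)[CH2:6][O:9][BH2:3]`. The new bond H3-C6 forms, B3-H3 breaks and C6-O9 drops to a single bond.

The step drawn here, read from left to right, is a hydride shift from boron to carbon in the Lewis adduct of a borane and a carbonyl compound.

The forecaster reasoned that the cationic oxygen should make C6 strongly electrophilic. It reasoned that the quaternary group should temper this electrophilicity and raise the barrier a little. The forecaster judged that the hydride and its target were already activated by coordination, so the barrier should be low. A strong energy release would be expected as well. The forecaster reasoned that a weak dative link between boron and oxygen would give way to a strong covalent single bond. The new carbon-hydrogen bond should then more than repay the lost carbon-oxygen pi bond.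

For the height of the climb, here the level is ωB97M-V/def2-TZVP//B3LYP-D3(BJ)/def2-SVP in the gas phase, energies are told in electronic energy and a barrier is measured from the reactant at its lowest located minimum, save where something else is named. The calculation arrives at a barrier that comes to 13.2 kcal/mol in electronic energy above the reactant at its lowest located minimum at ωB97M-V/def2-TZVP//B3LYP-D3(BJ)/def2-SVP in the gas phase. The blind forecast of 9.0 kcal/mol for the barrier in electronic energy above the reactant at its lowest located minimum at ωB97M-V/def2-TZVP//B3LYP-D3(BJ)/def2-SVP in the gas phase turned out 4.2 kcal/mol too low.

A second starting point is the minimum at the reactant end of the path. From that zero, the count yields a barrier that comes to 13.2 kcal/mol in electronic energy above the minimum at the reactant end of the path at ωB97M-V/def2-TZVP//B3LYP-D3(BJ)/def2-SVP in the gas phase.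

Other levels on the same geometries come next. On the geometries optimised at B3LYP-D3(BJ)/def2-SVP, the saddle point's and those of the minima on both sides, the barrier in electronic energy above the reactant at its lowest located minimum in the gas phase comes to 15.0 kcal/mol at B3LYP-D3(BJ)/def2-SVP, 13.0 kcal/mol at M06-2X/def2-TZVP, 13.6 kcal/mol at ωB97X-D/6-311+G(d,p), 14.4 kcal/mol at ωB97X-D/def2-SVP and 13.2 kcal/mol at ωB97M-V/def2-TZVP. Taking the shifts one at a time, set against B3LYP-D3(BJ)/def2-SVP, M06-2X/def2-TZVP//B3LYP-D3(BJ)/def2-SVP lowers the barrier, counted from the reactant at its lowest located minimum, by 2.0 kcal/mol; both barriers are in electronic energy in the gas phase. In the second case, set against B3LYP-D3(BJ)/def2-SVP, ωB97X-D/6-311+G(d,p)//B3LYP-D3(BJ)/def2-SVP lowers the barrier, counted from the reactant at its lowest located minimum, by 1.4 kcal/mol; both barriers are in electronic energy in the gas phase. In the third case, set against B3LYP-D3(BJ)/def2-SVP, ωB97X-D/def2-SVP//B3LYP-D3(BJ)/def2-SVP moves the barrier, counted from the reactant at its lowest located minimum, by 0.6 kcal/mol: the two values count as about the same; both barriers are in electronic energy in the gas phase.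

Four continuum treatments remain. For the first pair, the barrier, counted from the reactant at its lowest located minimum, rises by 2.7 kcal/mol on the way from the gas phase into a conductor-like polarizable continuum model of acetonitrile, at B3LYP-D3(BJ)/def2-SVP, in electronic energy, and the barrier, counted from the reactant at its lowest located minimum, rises by 3.1 kcal/mol on the way from the gas phase into the SMD (solvation model based on density) continuum model of acetonitrile, at B3LYP-D3(BJ)/def2-SVP, in electronic energy. For the second pair, the barrier, counted from the reactant at its lowest located minimum, rises by 1.5 kcal/mol on the way from the gas phase into a conductor-like polarizable continuum model of toluene, at B3LYP-D3(BJ)/def2-SVP, in electronic energy, and the barrier, counted from the reactant at its lowest located minimum, rises by 1.4 kcal/mol on the way from the gas phase into the SMD (solvation model based on density) continuum model of toluene, at B3LYP-D3(BJ)/def2-SVP, in electronic energy.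

The step ends at the product `BOCC(C)(C)[Si](C)(C)C`. The path has a reaction energy of -32.5 kcal/mol in electronic energy between the minima at the two ends of the path at ωB97M-V/def2-TZVP//B3LYP-D3(BJ)/def2-SVP in the gas phase. The two species show a reaction energy of -32.5 kcal/mol in electronic energy between the reactant and the product, each at its lowest located minimum at ωB97M-V/def2-TZVP//B3LYP-D3(BJ)/def2-SVP in the gas phase. The geometry's own level gives a reaction energy of -31.6 kcal/mol in electronic energy between the minima at the two ends of the path at B3LYP-D3(BJ)/def2-SVP in the gas phase. The blind forecast of -37.0 kcal/mol for the reaction energy in electronic energy between the reactant and the product, each at its lowest located minimum at ωB97M-V/def2-TZVP//B3LYP-D3(BJ)/def2-SVP in the gas phase turned out 4.5 kcal/mol too low.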